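How high is the barrier of the step below, and what number does it take in each kind of energy? The step as drawn is `[CH:5]#[N+:9][CH2-:7].CCOC(=O)C[C:6]#[CH:1]>>CCOC(=O)C[C:6]1=[CH:1][CH:5]=[N:9][CH2:7]1`. In the smaller molecule, C5 carries one hydrogen and is triple-bonded to N9, which bears the positive formal charge. N9 is also joined to C7, a methylene end with the negative formal charge. In the other molecule, C1 is the terminal carbon of the triple bond with its hydrogen, and C6 is the inner carbon. A methylene links C6 to the ester group. The drawing pairs C5 with C1 and C7 with C6, so two bonds form: C5-C1 and C7-C6. C1-C6 and C5-N9, triple as drawn in the reactants, stand double in the product. The drawn product holds a five-membered ring.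

The step drawn here, read from left to right, is a 1,3-dipolar cycloaddition of a nitrile ylide to an alkyne.

How high does the saddle point between these structures lie? Which number belongs to which kind of energy? Unless something else is named, barriers are counted from the separated molecules and given in electronic energy, in the gas phase, at ωB97M-V/def2-TZVP//B3LYP-D3(BJ)/def2-SVP. For the bare electronic energy, the calculation gives a barrier that comes to 8.6 kcal/mol above the separated molecules, in electronic energy at ωB97M-V/def2-TZVP//B3LYP-D3(BJ)/def2-SVP in the gas phase. Zero-point energy comes next, and the step shows a barrier that comes to 10.2 kcal/mol above the separated molecules, in electronic energy with zero-point energy at ωB97M-V/def2-TZVP//B3LYP-D3(BJ)/def2-SVP in the gas phase. The enthalpy stands beside it, with a barrier that comes to 9.6 kcal/mol above the separated molecules, in enthalpy at ωB97M-V/def2-TZVP//B3LYP-D3(BJ)/def2-SVP in the gas phase. Turning to free energy, the step carries a barrier that comes to 21.5 kcal/mol above the separated molecules, in free energy (harmonic, 1 atm) at ωB97M-V/def2-TZVP//B3LYP-D3(BJ)/def2-SVP in the gas phase. The treatment of the low modes is the next choice, and here the step has a barrier that comes to 22.2 kcal/mol above the separated molecules, in free energy (low modes after Grimme, 1 atm) at ωB97M-V/def2-TZVP//B3LYP-D3(BJ)/def2-SVP in the gas phase.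

One choice remains. The standard state of a free energy for a dissolved species is a fixed molar concentration of that species, in place of a fixed pressure of gas. With harmonic modes, this choice yields a barrier that comes to 19.6 kcal/mol above the separated molecules, in free energy (harmonic, 1 M) at ωB97M-V/def2-TZVP//B3LYP-D3(BJ)/def2-SVP in the gas phase. With the low modes after Grimme, it yields a barrier that comes to 20.3 kcal/mol above the separated molecules, in free energy (low modes after Grimme, 1 M) at ωB97M-V/def2-TZVP//B3LYP-D3(BJ)/def2-SVP in the gas phase.

The product lies at the end of the path. The step has a reaction energy that comes to -87.9 kcal/mol between the minima at the two ends of the path, in electronic energy at B3LYP-D3(BJ)/def2-SVP in the gas phase. It also has a reaction energy that comes to -91.7 kcal/mol between the minima at the two ends of the path, in electronic energy at ωB97M-V/def2-TZVP//B3LYP-D3(BJ)/def2-SVP in the gas phase.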